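Two bonds must form and one must break in `[CH:6]#[CH:5].CC(=O)OCO[BH:3]OCOC(C)=O>>CC(=O)OCO[B:3](OCOC(C)=O)[CH:6]=[CH2:5]`: C6-B3 and C5-H3 form, and B3-H3 breaks. As drawn, from left to right, this step is a hydroboration of an alkyne by a free monomeric borane, boron and hydrogen adding to one side over four centres. The alkyne is ethyne, `[CH:6]#[CH:5]`: C6 and C5 are joined by a triple bond, each carbon carries one hydrogen and nothing else, and the two carbons differ by their labels alone. The borane is `CC(=O)OCO[BH:3]OCOC(C)=O`. Its boron, B3, has three neighbours: H3 and two oxygen atoms. Each of these oxygens is joined to a methylene carbon, whose second oxygen is the alkoxy oxygen of an acetate ester, and the two chains on B3 are identical. Neither reactant carries a formal charge. Of the atoms at the reacting centres, H3 is the one that changes partner, going from B3 to C5, whereas B3 takes on C6 as a new neighbour. In the product, `CC(=O)OCO[B:3](OCOC(C)=O)[CH:6]=[CH2:5]`, C6 bears B3 and its own hydrogen, C5 bears the former H3 and its own hydrogen as a methylene end, and the C6-C5 triple bond has become a double bond. B3 now carries a vinyl group in place of H3. On geometries from B3LYP-D3(BJ)/def2-SVP throughout: electronic energies in the gas phase, with barriers from the separated molecules. This step's barrier is 29.2 kcal/mol at B3LYP/def2-SVP and 22.1 kcal/mol at B3LYP-D3(BJ)/def2-SVP: it moves by -7.1 kcal/mol. Of its class 67 steps are computed alike: for them that move has a median of -6.1 kcal/mol, and eight of ten lie between -8.1 kcal/mol and -5.0 kcal/mol: this step lies inside that span. An estimate for a next step of the class computed alike: its barrier at B3LYP/def2-SVP and the class's median on top, 2.0 kcal/mol either way, for the barrier at B3LYP-D3(BJ)/def2-SVP; eight of ten or more of the counted steps bear that out. If nothing is added, this step's barrier at B3LYP/def2-SVP is 7.1 kcal/mol off the one at B3LYP-D3(BJ)/def2-SVP; with the median added the sum reads 23.1 kcal/mol and misses by 1.0 kcal/mol: within the allowance. The 67 steps counted include this step.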